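Student: How high is the barrier when the nitro group of `COC(=O)[N+:4](=[O:1])[O-:7]` adds across `[CH:6]#[CH:9]`, and which of the many quoted numbers is "the barrier"?

Tutor: Let us start with the drawing. N4 carries the ester group and the two oxygens O1 and O7, and the two alkyne carbons C6 and C9 carry only hydrogen. The new bonds O1-C6 and O7-C9 form in this step, and the reacting atoms make a ring of five atoms at the transition state. The product `COC(=O)[N:4]1[O:1][CH:6]=[CH:9][O:7]1` has a five-membered ring with N4 between O1 and O7.

The forecaster reasoned that a nitro group is a poor dipole. It reasoned that drawing both oxygens into bonds with carbon would cost the spread of charge over the group. The ester group on N4 should leave the oxygens less nucleophilic, and the unactivated alkyne should offer no polarisation. The forecaster expected a barrier above those of ordinary dipolar cycloadditions. It argued that two strong carbon-oxygen bonds would be gained while an alkyne pi bond and the nitro delocalisation would be spent. It expected a modestly exothermic reaction.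

Unless something else is named, an energy here is an electronic energy at ωB97M-V/def2-TZVP on geometries from B3LYP-D3(BJ)/def2-SVP in the gas phase, and a barrier is counted from the separated molecules. The saddle point stands at a barrier in electronic energy above the separated molecules at ωB97M-V/def2-TZVP//B3LYP-D3(BJ)/def2-SVP in the gas phase that comes to 25.7 kcal/mol. The blind forecast of 32.0 kcal/mol for the barrier in electronic energy above the separated molecules at ωB97M-V/def2-TZVP//B3LYP-D3(BJ)/def2-SVP in the gas phase came out 6.3 kcal/mol too high. For the whole step, the calculation reaches a reaction energy in electronic energy between the separate, relaxed molecules of the two sides at ωB97M-V/def2-TZVP//B3LYP-D3(BJ)/def2-SVP in the gas phase that comes to -31.0 kcal/mol. The blind forecast of -12.0 kcal/mol for the reaction energy in electronic energy between the separate, relaxed molecules of the two sides at ωB97M-V/def2-TZVP//B3LYP-D3(BJ)/def2-SVP in the gas phase came out 19.0 kcal/mol too high.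

Now walk through the kinds of energy, starting from the electronic one. Zero-point energy is the next stop, where going from electronic energy to electronic energy with zero-point energy at B3LYP-D3(BJ)/def2-SVP in the gas phase raises the barrier, counted from the separated molecules, by 1.2 kcal/mol. The barrier of that kind stands as a barrier in electronic energy with zero-point energy above the separated molecules at ωB97M-V/def2-TZVP//B3LYP-D3(BJ)/def2-SVP in the gas phase that comes to 26.9 kcal/mol. With enthalpy, going from electronic energy to enthalpy at B3LYP-D3(BJ)/def2-SVP in the gas phase moves the barrier, counted from the separated molecules, by 0.0 kcal/mol, which counts as about the same, and the calculation has a barrier in enthalpy above the separated molecules at ωB97M-V/def2-TZVP//B3LYP-D3(BJ)/def2-SVP in the gas phase that comes to 25.7 kcal/mol. For harmonic free energy, going from electronic energy to free energy (harmonic, 1 atm) at B3LYP-D3(BJ)/def2-SVP in the gas phase raises the barrier, counted from the separated molecules, by 12.1 kcal/mol. That kind of energy yields a barrier in free energy (harmonic, 1 atm) above the separated molecules at ωB97M-V/def2-TZVP//B3LYP-D3(BJ)/def2-SVP in the gas phase that comes to 37.8 kcal/mol. With the low modes treated after Grimme, the result is a barrier in free energy (low modes after Grimme, 1 atm) above the separated molecules at ωB97M-V/def2-TZVP//B3LYP-D3(BJ)/def2-SVP in the gas phase that comes to 37.6 kcal/mol.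

The standard state of a free energy for dissolved molecules is the agreed concentration at which every species is counted, given per litre and no longer as a gas pressure. On that molar footing we find a barrier in free energy (harmonic, 1 M) above the separated molecules at ωB97M-V/def2-TZVP//B3LYP-D3(BJ)/def2-SVP in the gas phase that comes to 35.9 kcal/mol, and beside it stands a barrier in free energy (low modes after Grimme, 1 M) above the separated molecules at ωB97M-V/def2-TZVP//B3LYP-D3(BJ)/def2-SVP in the gas phase that comes to 35.7 kcal/mol.

The remaining choice is the starting point of the count. With the other zero, the saddle point lies at a barrier in electronic energy above the complex of the two partners at ωB97M-V/def2-TZVP//B3LYP-D3(BJ)/def2-SVP in the gas phase that comes to 30.5 kcal/mol. The free-energy counterpart is a barrier in free energy (harmonic, 1 atm) above the complex of the two partners at ωB97M-V/def2-TZVP//B3LYP-D3(BJ)/def2-SVP in the gas phase that comes to 33.4 kcal/mol.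

How far apart do the two zeros lie? Counted from the complex of the two partners the barrier in electronic energy at B3LYP-D3(BJ)/def2-SVP in the gas phase is 6.1 kcal/mol higher than counted from the separated molecules. The depth of the complex is no sharp number here: in a double-zeta basis close partners borrow each other's basis functions, and that lowers both the complex and the transition state by a few kcal/mol against the separated molecules.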